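Question: the nitrile oxide `FC(F)(F)[C:3]#[N+:2][O-:9]` and the alkene `C/[CH:1]=[CH:7]\Cl` can close a ring in two orientations; which bonds does each orientation make, and how high is each barrier?

Start with what the drawn structures show. In the nitrile oxide, C3 carries the trifluoromethyl group and is joined by a triple bond to N2, which bears a formal positive charge. N2 is bonded to O9, which bears the formal negative charge. In the alkene, C1 carries a methyl group and a hydrogen, and C7 carries a chlorine and a hydrogen. The methyl group and the chlorine stand on the same side of the double bond. The three-atom chain from C3 through N2 to O9 offers two ends, and the alkene offers two carbons, so there are two ways of pairing them.

In the path named chloro-bearing carbon at oxygen, C3-C1 forms and O9-C7 forms, which gives `C[C@@H:1]1[C:3](C(F)(F)F)=[N:2][O:9][C@@H:7]1Cl`. In the path named chloro-bearing carbon at carbon, C3-C7 forms and O9-C1 forms, which gives `C[C@@H:1]1[O:9][N:2]=[C:3](C(F)(F)F)[C@@H:7]1Cl`. Either product is a ring of five atoms as drawn. In it the triple bond between C3 and N2 has become a double bond and the alkene double bond has become a single bond. The chlorine and the methyl group sit on neighbouring ring carbons in both products. The fork lies only in which alkene carbon meets which end of the nitrile oxide.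

What would one expect from the structures alone? The forecaster reasoned that the trifluoromethyl group drains electron density from the nitrile oxide, so that donation from the filled alkene orbital into the empty orbital of the nitrile oxide should decide the orientation. The forecaster thought that C3 should bond to the alkene carbon with the larger share of that filled orbital. The forecaster argued that a chlorine lone pair would push that share onto C1 and that the methyl group would push it the opposite way, onto C7. The forecaster judged that the chlorine should be the stronger of the two influences. The forecaster expected that the path with the chloro-bearing carbon at oxygen would have the lower barrier.

A word on the energies comes before any of them: unless something else is named, an energy here is an electronic energy at ωB97M-V/def2-TZVP on geometries from B3LYP-D3(BJ)/def2-SVP in the gas phase, and a barrier is counted from the separated molecules. On the two barriers: the blind forecast that the chloro-bearing carbon at oxygen path would have the lower barrier does not hold: the barrier in electronic energy above the separated molecules at ωB97M-V/def2-TZVP//B3LYP-D3(BJ)/def2-SVP in the gas phase on the chloro-bearing carbon at oxygen path, 13.9 kcal/mol, and that on the chloro-bearing carbon at carbon path, 13.7 kcal/mol, are about the same. Set side by side, the barrier in electronic energy above the separated molecules at ωB97M-V/def2-TZVP//B3LYP-D3(BJ)/def2-SVP in the gas phase of the chloro-bearing carbon at carbon path and that of the chloro-bearing carbon at oxygen path lie 0.2 kcal/mol apart, which counts as about the same. As for a choice between the orientations, the chloro-bearing carbon at carbon path and the chloro-bearing carbon at oxygen path lie too close to name a winner. On the geometries' own footing, the barrier in electronic energy above the separated molecules at B3LYP-D3(BJ)/def2-SVP in the gas phase on the chloro-bearing carbon at oxygen path, 8.6 kcal/mol, and that on the chloro-bearing carbon at carbon path, 8.8 kcal/mol, are about the same.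

Next comes the depth of each product. In the calculation, the reaction energy in electronic energy between the separate, relaxed molecules of the two sides at ωB97M-V/def2-TZVP//B3LYP-D3(BJ)/def2-SVP in the gas phase on the chloro-bearing carbon at carbon path, -54.6 kcal/mol, is higher than that on the chloro-bearing carbon at oxygen path, -56.4 kcal/mol.

Now the transition states themselves. In each of them the reacting atoms form a ring of five atoms. For what follows, the bond orders are of Wiberg's kind, in the IAO basis and the charges are IAO charges, at B3LYP-D3(BJ)/def2-SVP. On the position along the path, the transition state is early in both paths. Several features are shared: the two paths are about the same in the mean share of their change in bond order that the two forming bonds have made, the charge on C3 and the charge on O9, all at the transition state.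

What sets the two saddle points apart? One point is how evenly the bonds change: the synchronicity at the transition state of the chloro-bearing carbon at oxygen path, 0.75, is smaller than that at the transition state of the chloro-bearing carbon at carbon path, 0.85. The other point is the charge on the two alkene carbons. One saddle point has C1 with a charge of -0.14 e at the transition state of the chloro-bearing carbon at oxygen path and C7 with a charge of -0.14 e. The other saddle point has C7 with a charge of -0.17 e at the transition state of the chloro-bearing carbon at carbon path and C1 with a charge of -0.09 e.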